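How high is the barrier when this beta-lactam falls apart, and what does its transition state look like?

The forecaster thought of cost on seeing the structures: the transition state would have to weaken two ring bonds at once, and the new multiple bonds would repay only part of that. To follow this thought, keep the drawing beside you and read it slowly.

The reactant `C[N:2]1[C:6](=O)[CH2:4][C@H:9]1CC#N` is a four-membered ring. N2 carries the methyl group and is joined to C6 and C9. C6 carries the carbonyl oxygen, C9 carries the cyanomethyl chain, and C4 is the methylene that links C6 to C9. C4-C6 and C9-N2 break. C4-C9 rises to a double bond in `C=CCC#N`, and N2-C6 rises to a double bond in `CN=C=O`.

As drawn, from left to right, this step is a [2+2] cycloreversion of a beta-lactam to an alkene and an isocyanate.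

Now come back to the forecaster's reasoning, one estimate at a time. The forecaster reasoned that the cost of weakening those two bonds would decide the barrier. The forecaster pictured both breaking bonds as well stretched at the top of the climb. The forecaster reasoned that the nitrogen could hold the negative charge developing on it while C9-N2 stretched. The forecaster assumed that the alkyl chain would give modest help to the positive character developing at C9. The forecaster judged that the cyano group would do little. The forecaster concluded that both bonds would be broken to a similar degree and that the new bonds would be only partly made. The forecaster expected a central transition state from all this.

That leaves four things for us to go through: the two lengths, the look of the transition state, and the height of the climb. Let us stay with the geometry for now, and leave the energies until the structure is clear to you.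

Take C4-C6. The optimised structures have C4-C6 measuring 1.54 Å at the reactant end of the path and C4-C6 measuring 1.95 Å at the transition state. The forecast of 2.15 Å for C4-C6 is 0.20 Å longer than the calculated value.

The bond to nitrogen is the next one to look at. Along the same path we find C9-N2 measuring 1.46 Å at the reactant end of the path and C9-N2 measuring 2.19 Å at the transition state. The forecast of 2.05 Å for C9-N2 is 0.14 Å shorter than the calculated value and counts as a hit.

How much of each bond remains at the saddle point? Lengths alone leave that open, and we need a second measure. Here, bond orders are Wiberg bond orders in the IAO basis and charges are IAO charges, at B3LYP-D3(BJ)/def2-SVP. The two breaking bonds show a C4-C6 bond order of 0.41 at the transition state and a C9-N2 bond order of 0.22. The remaining two ring bonds show a C4-C9 bond order of 1.41 and an N2-C6 bond order of 1.56. Counted as progress, C4-C6 stands at 55% of its change in bond order, and C9-N2 stands at 77% of its change in bond order. The two bonds are thus less evenly broken than the forecaster expected, with C9-N2 further along. On average the two breaking bonds stand at 66% of their change in bond order, with a synchronicity of 0.84 at the transition state.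

So what kind of transition state is this? The blind forecast that the transition state would be central does not hold: this is a late transition state.

And how does the path get there? Along the path the bonds change in one stage. The saddle point has a single imaginary frequency of 685i cm-1. C4-C6 makes up 81% of the stretching of the two breaking bonds in the imaginary mode, and C9-N2 makes up 19% of the stretching of the two breaking bonds in the imaginary mode.

Now we can turn to the energies you asked about at the start. Here, energies are given in electronic energy at ωB97M-V/def2-TZVP//B3LYP-D3(BJ)/def2-SVP in the gas phase, unless something else is named, and a barrier is counted from the minimum at the reactant end of the path. The balance of the step comes to a reaction energy of 14.1 kcal/mol in electronic energy between the minima at the two ends of the path at ωB97M-V/def2-TZVP//B3LYP-D3(BJ)/def2-SVP in the gas phase.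

What does a surrounding medium do to the climb? Going from the gas phase to the SMD (solvation model based on density) continuum model of toluene at B3LYP-D3(BJ)/def2-SVP, in electronic energy, moves the barrier, counted from the reactant at its lowest located minimum, by 1.0 kcal/mol, which counts as about the same. Going from the gas phase to the SMD (solvation model based on density) continuum model of acetonitrile at B3LYP-D3(BJ)/def2-SVP, in electronic energy, raises the barrier, counted from the reactant at its lowest located minimum, by 1.3 kcal/mol.

That brings us to the height of the climb itself, your opening question.

With the saddle point and the minima on both sides kept as optimised at B3LYP-D3(BJ)/def2-SVP, the barrier in electronic energy above the minimum at the reactant end of the path in the gas phase comes to 57.1 kcal/mol at B3LYP-D3(BJ)/def2-SVP, 55.5 kcal/mol at B3LYP/6-31G(d), 61.9 kcal/mol at ωB97X-D/6-311+G(d,p), 61.8 kcal/mol at ωB97X-D/def2-TZVP and 59.7 kcal/mol at ωB97M-V/def2-TZVP. The blind forecast of 52.0 kcal/mol for the barrier in electronic energy above the minimum at the reactant end of the path at ωB97M-V/def2-TZVP//B3LYP-D3(BJ)/def2-SVP in the gas phase lies 7.7 kcal/mol under the calculated value.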